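The bonds to be made and broken can be read from the drawn reaction, `C=C/[CH:9]=[N+:5](\C)[CH2-:1].C[C:4]#[C:6]c1ncco1>>C=C[C@@H:9]1[N:5](C)[CH2:1][C:4](C)=[C:6]1c1ncco1`. Two bonds form: C9-C6 and C1-C4. As drawn, no bond breaks. C9-N5 drops to a single bond, and the triple bond C6-C4 of the alkyne stands as a double bond in the product. C9 is the carbon that bears the vinyl group, and C1 is the methylene end of the ylide; N5, between them, carries a methyl group. On the alkyne, C6 bears the oxazole ring and C4 bears a methyl group. As drawn, from left to right, this step is a 1,3-dipolar cycloaddition of an azomethine ylide to an alkyne.

At the saddle point the reacting atoms form a ring of five atoms. That saddle point and the minima on both sides were optimised at B3LYP-D3(BJ)/def2-SVP, and each other level named below is a single point on those structures. What does this one saddle point cost at each level? How far does the barrier differ from one level to another, and what share of it belongs to the dispersion term? Here the level is B3LYP-D3(BJ)/def2-SVP in the gas phase, energies are told in electronic energy and a barrier is measured from the complex of the two partners, save where something else is named.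

The shifts come ahead of the barriers themselves. One shift runs from the geometry's own level to the single point with another basis set and no dispersion term. From B3LYP-D3(BJ)/def2-SVP to B3LYP/6-31G(d)//B3LYP-D3(BJ)/def2-SVP the barrier, counted from the complex of the two partners, moves by 0.6 kcal/mol: the two values count as about the same; both barriers are in electronic energy in the gas phase. Next comes the dispersion term, taken at the geometry's own level. At B3LYP-D3(BJ)/def2-SVP, in electronic energy, the D3(BJ) dispersion term lowers the barrier, counted from the complex of the two partners, by 1.8 kcal/mol.

Now the barriers themselves, in the same order of levels. The step starts from a 5.6 kcal/mol barrier in electronic energy above the complex of the two partners at B3LYP-D3(BJ)/def2-SVP in the gas phase. Next in line stands a 6.2 kcal/mol barrier in electronic energy above the complex of the two partners at B3LYP/6-31G(d)//B3LYP-D3(BJ)/def2-SVP in the gas phase. With the dispersion term left out and the basis set kept, the calculation has a 7.4 kcal/mol barrier in electronic energy above the complex of the two partners at B3LYP/def2-SVP//B3LYP-D3(BJ)/def2-SVP in the gas phase. The remaining single point brings in another functional and another basis set, and there the step carries a 6.7 kcal/mol barrier in electronic energy above the complex of the two partners at M06-2X/def2-TZVP//B3LYP-D3(BJ)/def2-SVP in the gas phase.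

Now the reaction energies, in the same order of levels. For the geometry's own level the step has a -69.5 kcal/mol reaction energy in electronic energy between the minima at the two ends of the path at B3LYP-D3(BJ)/def2-SVP in the gas phase. The next single point gives a -71.5 kcal/mol reaction energy in electronic energy between the minima at the two ends of the path at B3LYP/6-31G(d)//B3LYP-D3(BJ)/def2-SVP in the gas phase. With the dispersion term left out and the basis set kept, the step has a -68.7 kcal/mol reaction energy in electronic energy between the minima at the two ends of the path at B3LYP/def2-SVP//B3LYP-D3(BJ)/def2-SVP in the gas phase. The remaining single point closes the series with a -70.4 kcal/mol reaction energy in electronic energy between the minima at the two ends of the path at M06-2X/def2-TZVP//B3LYP-D3(BJ)/def2-SVP in the gas phase.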